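`Cc1cc[c:4]([N:3]=[N+:9]=[N-:6])[n:2]c1`

Reading the drawing: the reacting atoms carry one group between them, the azide chain on C4. C4 is a ring carbon of `Cc1cc[c:4]([N:3]=[N+:9]=[N-:6])[n:2]c1`, and N2 is the pyridine nitrogen right beside it, with no substituent of its own. The chain runs outward from the ring as N3, N9, N6: N3 is bonded to C4, N9 is the middle atom with the formal plus charge, and N6 is the terminal atom with the formal minus charge. The ring of the reactant is six-membered, with five carbons and one nitrogen. The one other group is a methyl group on that ring. Walk round from N2 away from C4: one ring carbon bearing hydrogen, then the carbon with the methyl group. Walk round from C4 away from N2: two ring carbons bearing hydrogen, then that same carbon. So the methyl group sits on neither reacting atom and on no atom bonded to one.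

Now the step itself. The terminal atom of the chain bonds to the ring nitrogen: N2-N6 forms, and C4-N3 gains double-bond character. No bond breaks as drawn, and the same atoms stand on both sides of the arrow. The product is `Cc1cc[c:4]2[n:3][n:9][n:6][n:2]2c1`, with no formal charges drawn. It has a five-membered ring of one carbon and four nitrogens, fused to the six-membered ring of the reactant, and the two rings share one carbon and one nitrogen. The shared atoms are C4 and N2. The three nitrogens of the azide chain are now ring atoms, with N3 bonded to C4 and N6 bonded to N2. The methyl group stays on its carbon in the six-membered ring, one ring carbon away from N2.

This reaction's class has a card, which rests on 53 reactions of our own computing; each is, as drawn, an azide-tetrazole ring closure, and has a path that joins its two ends; all of them start from a 2-azidopyridine with a group at position 5. Energies are electronic energies at ωB97M-V/def2-TZVP//B3LYP-D3(BJ)/def2-SVP in the gas phase; a barrier counts from the minimum at the reactant end of the path. The card's barriers have a median of 20.2 kcal/mol; eight of ten lie between 19.9 kcal/mol and 20.5 kcal/mol. With each member left out in turn, the median of the others misses its barrier by 0.2 kcal/mol on the mean and comes within two kcal/mol for 100% of them. Made without this reaction, the estimate is 20.2 kcal/mol. Computed for this reaction itself, the barrier is 19.9 kcal/mol. That lies at the lower edge of the span of the card's middle eight tenths. The estimate missed by 0.3 kcal/mol, too high; that is about as large as the card's mean error of 0.2 kcal/mol. At the saddle point, for N2-N6 the card's middle eight tenths run from 1.97 Å to 1.98 Å, the card's estimate is 1.98 Å, the calculated length 1.98 Å. The saddle point is early, judged by how far the bond changes have come.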